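I start from the step as drawn: `COCc1ccc[c:7]([O:9]/[C:8](C(F)(F)F)=[N:6]/C)c1>>COCc1ccc[c:7]([N:6](C)[C:8](C(F)(F)F)=[O:9])c1`. C7-N6 has to form and C7-O9 has to break. The ring carbon C7 carries O9 on the left and N6 on the right. O9 stays bonded to C8, and O9-C8 rises to a double bond. C8-N6 drops to a single bond. N6 keeps its methyl group, C8 keeps its trifluoromethyl group, and the methoxymethyl group stays on the ring as drawn.

As drawn, from left to right, this step is a Chapman rearrangement.

Now I turn to the calculation. The saddle point and the minima on both sides were optimised at B3LYP-D3(BJ)/def2-SVP, and every other level here is a single point on that set of structures. I have three questions. How high is the saddle point above the reactant? Where does the product lie relative to the reactant? What does each other level give for those two quantities? I will take them one level at a time.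

The setting, unless another is named: electronic energy, B3LYP-D3(BJ)/def2-SVP, the gas phase, with a barrier measured from the reactant at its lowest located minimum.

The climb to the saddle point comes out as a barrier of 44.0 kcal/mol in electronic energy above the reactant at its lowest located minimum at B3LYP-D3(BJ)/def2-SVP in the gas phase. For the step as a whole, the calculation finds a reaction energy of -21.1 kcal/mol in electronic energy between the reactant and the product, each at its lowest located minimum at B3LYP-D3(BJ)/def2-SVP in the gas phase.

Next I take the dispersion term away and stay with this set of structures. That single point carries a barrier of 44.0 kcal/mol in electronic energy above the reactant at its lowest located minimum at B3LYP/def2-SVP//B3LYP-D3(BJ)/def2-SVP in the gas phase. Beside that barrier stands a reaction energy of -19.3 kcal/mol in electronic energy between the reactant and the product, each at its lowest located minimum at B3LYP/def2-SVP//B3LYP-D3(BJ)/def2-SVP in the gas phase. What does the dispersion term contribute to the barrier? At B3LYP-D3(BJ)/def2-SVP, in electronic energy, the D3(BJ) dispersion term moves the barrier, counted from the reactant at its lowest located minimum, by 0.0 kcal/mol: the two values count as about the same.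

Still on the same set of structures, the next single point carries a barrier of 48.5 kcal/mol in electronic energy above the reactant at its lowest located minimum at M06-2X/6-311+G(d,p)//B3LYP-D3(BJ)/def2-SVP in the gas phase. The product side comes in with a reaction energy of -19.6 kcal/mol in electronic energy between the reactant and the product, each at its lowest located minimum at M06-2X/6-311+G(d,p)//B3LYP-D3(BJ)/def2-SVP in the gas phase. Going from B3LYP-D3(BJ)/def2-SVP to M06-2X/6-311+G(d,p)//B3LYP-D3(BJ)/def2-SVP, in electronic energy in the gas phase, raises the barrier, counted from the reactant at its lowest located minimum, by 4.5 kcal/mol.

The final single point on that set of structures carries a barrier of 45.2 kcal/mol in electronic energy above the reactant at its lowest located minimum at ωB97X-D/6-311+G(d,p)//B3LYP-D3(BJ)/def2-SVP in the gas phase. For the product side I write down a reaction energy of -22.1 kcal/mol in electronic energy between the reactant and the product, each at its lowest located minimum at ωB97X-D/6-311+G(d,p)//B3LYP-D3(BJ)/def2-SVP in the gas phase. In the calculation, going from B3LYP-D3(BJ)/def2-SVP to ωB97X-D/6-311+G(d,p)//B3LYP-D3(BJ)/def2-SVP, in electronic energy in the gas phase, raises the barrier, counted from the reactant at its lowest located minimum, by 1.2 kcal/mol.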